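`C/[N+:5]([CH2-:7])=[CH:4]\C#N.CC(=O)[C:6](C)=[CH2:2]`

Two reactants meet in this case, and each carries its own set of groups on or next to the reacting atoms. In the three-atom unit, N5 bears a methyl group and a formal positive charge, C7 is a methylene carbon with a formal negative charge, and C4 is a methine carbon that is double-bonded to N5 and carries the cyano group. In the alkene, C2 is an unsubstituted methylene end, whereas C6 bears a methyl group and an acetyl group, so the ketone carbonyl stands next to C6. The reaction as drawn is `C/[N+:5]([CH2-:7])=[CH:4]\C#N.CC(=O)[C:6](C)=[CH2:2]>>CC(=O)[C@:6]1(C)[CH2:7][N:5](C)[C@H:4](C#N)[CH2:2]1`.

Reading forward from these structures, the ends of the three-atom unit are C4 and C7, and the ends of the alkene are C2 and C6. Each end of the one meets an end of the other, and two bonds form. C4-C2 joins the cyano-bearing carbon to the methylene end of the alkene. C7-C6 joins the methylene carbon of the three-atom unit to the carbon bearing the acetyl group. In the same step C2-C6 and C4-N5 drop to single bonds. The product has a ring of five atoms, running from C6 through C7, N5, C4 and C2 back to C6, and it carries no formal charge. N5 keeps its methyl group as a ring amine nitrogen, and C4 keeps the cyano group and one hydrogen. C6 keeps the methyl and acetyl groups and has C7 and C2 as ring neighbours, which gives it four carbon neighbours. C4 and C6 are the two stereocentres of the product as drawn. The transition state located for the step is endo, with the ketone carbonyl s-cis to the C2-C6 double bond. How high is its barrier?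

Energies are electronic, at B3LYP-D3(BJ)/def2-SVP; the barrier is counted from the complex of the two partners; each number in a solvent rests on single points at the gas-phase geometries and is set against the gas phase; 0.5 kcal/mol or less counts as about the same. For this endo transition state with its s-cis carbonyl group the calculation gives a barrier of 2.0 kcal/mol in the gas phase. The conductor-like model raises the barrier by 0.3 kcal/mol in acetonitrile and raises it by 0.1 kcal/mol in toluene: both count as about the same as in the gas phase. SMD raises the barrier by 0.5 kcal/mol in acetonitrile and raises it by 0.3 kcal/mol in toluene: both count as about the same as in the gas phase. For each solvent the two continuum models, the conductor-like one and SMD, give barriers within 0.5 kcal/mol of each other. By charge is meant the IAO charge. The labelled atoms are C4, N5 and C7 of the three-atom unit and C2 and C6 of the alkene; at them C4-C2 and C7-C6 form, C2-C6 and C4-N5 drop to single bonds, and C7-N5, drawn single on both sides of the arrow, stands among the bonds whose computed order changes. At the transition state the labelled atoms bear 0.13 e less charge, signs aside, than at the reactant end of the path. Take 100 steps computed alike whose labelled atoms bear over 0.10 e less charge, signs aside, at the transition state: acetonitrile in the conductor-like model lowers the barrier in 31 of them, leaves it about the same in 36 and raises it in 33; this step is among the 36 with about the same barrier; in SMD acetonitrile leaves this step's barrier about the same.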